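How high is the barrier when this ring gives up carbon dioxide, and what does its transition state look like?

Let us start with what the forecaster could see, and what not. It had the drawn structures, the list of bonds that change, the level and the medium, and it had no number from the calculation. Here is the step: `O=[C:9]1[CH2:6][C:7](c2ccccn2)=[C:3](Cl)[CH2:4][O:1]1>>O=[C:9]=[O:1].Cl[C:3]([C:7](c1ccccn1)=[CH2:6])=[CH2:4]`. The step drawn here, read from left to right, is a retro-hetero-Diels-Alder loss of carbon dioxide from a 3,6-dihydro-2-pyranone to a diene.

Read the left side with patience. The ring holds six atoms: O1, the carbonyl carbon C9, the methylene C6, C7 with its pyridyl group, C3 with its chlorine, and the methylene C4. C7 and C3 share the one carbon-carbon double bond of the ring. On the right stand carbon dioxide and an open diene. The structures alone tell us that C6-C9 and C4-O1 break. C6-C7 and C3-C4 rise to double bonds, O1-C9 rises to a double bond, and C7-C3 drops to a single bond.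

From there the forecaster reasoned toward numbers. It reasoned that giving up the ester group would be costly, and that this cost would be repaid only once carbon dioxide was nearly formed. The forecaster thought the chlorine on C3 and the pyridyl group on C7 would stabilise the new diene by conjugation, and that the transition state should feel some of that. From that balance the forecaster inferred a figure for the barrier. It expected a transition state midway between the ring and the separated fragments. The forecaster judged C4-O1 to be the weaker of the two breaking bonds. It expected both bonds to stretch by unequal amounts, with C6-C9 the longer of the pair at the transition state.

Now we can turn to the calculation, one question at a time. Before any energy, the ground rules: what follows is electronic energy at PBE0-D3(BJ)/def2-TZVP on geometries from B3LYP-D3(BJ)/def2-SVP in the gas phase wherever nothing else is named, with each barrier counted from the reactant at its lowest located minimum.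

How high is the climb? The calculation gives a 45.3 kcal/mol barrier in electronic energy above the reactant at its lowest located minimum at PBE0-D3(BJ)/def2-TZVP//B3LYP-D3(BJ)/def2-SVP in the gas phase. The blind forecast of 38.0 kcal/mol for the barrier in electronic energy above the reactant at its lowest located minimum at PBE0-D3(BJ)/def2-TZVP//B3LYP-D3(BJ)/def2-SVP in the gas phase came out 7.3 kcal/mol too low. For the step as a whole, the computed result is a 6.6 kcal/mol reaction energy in electronic energy between the separate, relaxed molecules of the two sides at PBE0-D3(BJ)/def2-TZVP//B3LYP-D3(BJ)/def2-SVP in the gas phase.

What does the saddle point look like? The optimised structure has a single imaginary frequency of 481i cm-1. The path has a single stage. C6-C9 makes up 52% of the stretching of the two breaking bonds in the imaginary mode, while C4-O1 makes up 48% of the stretching of the two breaking bonds in the imaginary mode.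

Take the carbon-carbon bond that breaks: the calculation has a C6-C9 distance of 1.52 Å at the reactant end of the path and a C6-C9 distance of 1.73 Å at the transition state. The forecast of 2.30 Å for C6-C9 came out 0.57 Å too long. Now the carbon-oxygen bond that breaks, where the optimised structures show a C4-O1 distance of 1.43 Å at the reactant end of the path and a C4-O1 distance of 2.22 Å at the transition state. The forecast of 2.05 Å for C4-O1 came out 0.17 Å too short.

One more convention before the next question: charges are IAO charges and bond orders are Wiberg bond orders in the IAO basis, at B3LYP-D3(BJ)/def2-SVP. At the saddle point, the two bonds that break carry a bond order of 0.65 for C6-C9 at the transition state and a bond order of 0.27 for C4-O1. On the bonds of the emerging fragments we find a bond order of 1.23 for C6-C7, a bond order of 1.50 for C3-C4 and a bond order of 1.51 for O1-C9. The old ring double bond stands at a bond order of 1.33 for C7-C3.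

How far along the way does that put each breaking bond? C6-C9 has covered 32% of the way to its product bond order, and C4-O1 has covered 71% of the way to its product bond order. On average the two breaking bonds stand at 52% of their change in bond order. The blind forecast that the transition state would be central holds: the transition state is central.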